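What sits on the atoms that react? The drawing answers that much and nothing further. In `N#Cc1ccc([N:7]=[N+:9]=[N-:5])cc1` the aryl ring, with its cyano group in the para position, stands on N7. N9 is the middle nitrogen of the azide, and N5 is the bare terminal nitrogen. In `O=[N+]([O-])[C:2]1=[CH:6]CCC1` the double bond lies in a five-membered ring. C2 bears the nitro group and no hydrogen, while C6 bears one hydrogen.

What must change? Two bonds form on each path, and C2-C6 and N7-N9 each drop to a single bond, but the drawing leaves open which nitrogen meets which carbon. One path is drawn as `N#Cc1ccc([N:7]=[N+:9]=[N-:5])cc1.O=[N+]([O-])[C:2]1=[CH:6]CCC1>>N#Cc1ccc([N:7]2[N:9]=[N:5][C@@H:6]3CCC[C@:2]23[N+](=O)[O-])cc1`: it joins N7 to C2 and N5 to C6, goes by the name nitro-bearing carbon at substituted nitrogen, and ends in `N#Cc1ccc([N:7]2[N:9]=[N:5][C@@H:6]3CCC[C@@:2]32[N+](=O)[O-])cc1`. The rival joins N7 to C6 and N5 to C2, goes by the name nitro-bearing carbon at terminal nitrogen, and ends in `N#Cc1ccc(N2N=N[C@]3([N+](=O)[O-])CCC[C@H]23)cc1`.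

What would the structures alone lead one to guess? The forecaster reasoned that the filled orbital of the azide would meet the empty orbital of the nitroalkene. It expected that the largest lobe of the filled orbital would sit on N7. It also expected that the nitro group would pull the empty orbital onto C6. The forecaster argued that sending N7 to C2 would force the aryl ring and the nitro group together. The forecaster expected that the nitro-bearing carbon at terminal nitrogen path would have the lower barrier.

Any test of that needs agreed terms: unless something else is named, an energy here is an electronic energy at ωB97M-V/def2-TZVP on geometries from B3LYP-D3(BJ)/def2-SVP in the gas phase and a barrier is counted from the separated molecules. The blind forecast that the nitro-bearing carbon at terminal nitrogen path would have the lower barrier does not hold: the barrier in electronic energy above the separated molecules at ωB97M-V/def2-TZVP//B3LYP-D3(BJ)/def2-SVP in the gas phase on the nitro-bearing carbon at substituted nitrogen path, 15.7 kcal/mol, and that on the nitro-bearing carbon at terminal nitrogen path, 15.6 kcal/mol, are about the same.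

What do the two transition states look like, then? Lengths are one measure of them and bond orders another: the bond orders are of Wiberg's kind, in the IAO basis, at B3LYP-D3(BJ)/def2-SVP. The transition state that joins N7 to C2 and N5 to C6 shows lengths of 2.19 Å for N7-C2 and 2.03 Å for N5-C6 at the transition state of the nitro-bearing carbon at substituted nitrogen path. The one that joins N7 to C6 and N5 to C2 shows lengths of 2.11 Å for N7-C6 and 2.19 Å for N5-C2 at the transition state of the nitro-bearing carbon at terminal nitrogen path.

How much of the bond change has happened at these points? The mean share of their change in bond order that the two forming bonds have made at the transition state of the nitro-bearing carbon at substituted nitrogen path, 35%, and that at the transition state of the nitro-bearing carbon at terminal nitrogen path, 34%, are about the same. Where, then, do they stand along the way from reactants to product? The transition state is early in both paths.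

How wide is the gap between the two barriers? The barrier in electronic energy above the separated molecules at ωB97M-V/def2-TZVP//B3LYP-D3(BJ)/def2-SVP in the gas phase of the nitro-bearing carbon at terminal nitrogen path and that of the nitro-bearing carbon at substituted nitrogen path lie 0.1 kcal/mol apart, which counts as about the same. On the question of a winner, the nitro-bearing carbon at terminal nitrogen path and the nitro-bearing carbon at substituted nitrogen path lie too close to name a winner.

A sceptic still asks what differs between the two structures. How evenly do the two new bonds form? The synchronicity at the transition state of the nitro-bearing carbon at terminal nitrogen path, 0.94, is larger than that at the transition state of the nitro-bearing carbon at substituted nitrogen path, 0.81. For the path with the nitro-bearing carbon at terminal nitrogen, the bond-by-bond answer is plain: N7-C6 and N5-C2 are about equally far along at the transition state of the nitro-bearing carbon at terminal nitrogen path.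

Do the two products differ in energy? The reaction energy in electronic energy between the separate, relaxed molecules of the two sides at ωB97M-V/def2-TZVP//B3LYP-D3(BJ)/def2-SVP in the gas phase on the nitro-bearing carbon at substituted nitrogen path, -34.3 kcal/mol, and that on the nitro-bearing carbon at terminal nitrogen path, -33.6 kcal/mol, are about the same.

One question remains: does the gap between the barriers hang on the method? The barrier in electronic energy above the separated molecules at B3LYP-D3(BJ)/def2-SVP in the gas phase on the nitro-bearing carbon at substituted nitrogen path, 8.9 kcal/mol, is lower than that on the nitro-bearing carbon at terminal nitrogen path, 10.3 kcal/mol.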